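What barrier does this seven-membered ring carry when it gives up sulfur dioxide, and what do I allow for on a next step of its kind?

Look first at the groups on and next to the reacting atoms, as drawn: `O=[S:3]1(=O)[CH2:8][CH:9]=[CH:2][C:4](C2CC2)=[CH:1][CH2:10]1>>O=[S:3]=O.C1CC1/[C:4](=[CH:2]/[CH:9]=[CH2:8])[CH:1]=[CH2:10]`. As drawn, from left to right, this step is a cheletropic loss of sulfur dioxide from a 2,7-dihydrothiepine 1,1-dioxide to a hexa-1,3,5-triene whose middle double bond is cis along the chain. Start at the sulfur. S3 carries two oxygens, each drawn with a double bond, and its two ring bonds go to the methylene carbons C8 and C10. Next to those methylene carbons stand two alkene units: C8 is joined to C9, which is double-bonded to C2, and C10 is joined to C1, which is double-bonded to C4. A single bond links C2 to C4, closing the ring. C9, C2 and C1 each carry one hydrogen, and C4 carries the cyclopropyl group. Two bonds break, C8-S3 and C10-S3, and S3 leaves with its two oxygens as sulfur dioxide. The ring is then open: C8-C9, C2-C4 and C1-C10 each rise to a double bond, while C9-C2 and C4-C1 each drop to a single bond. C8 and C10 now stand as the methylene ends of the triene.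

Electronic energies in the gas phase, barriers from the reactant at its lowest located minimum; both levels on geometries from B3LYP-D3(BJ)/def2-SVP. +1.4 kcal/mol: by so much this step's barrier moves from B3LYP/def2-SVP, 18.9 kcal/mol, to B3LYP-D3(BJ)/def2-SVP, 20.3 kcal/mol. For that change the class's median is +1.6 kcal/mol over 109 steps computed alike; eight of ten lie between +0.8 kcal/mol and +1.8 kcal/mol; this step lies inside that span. For a next step computed alike expect the barrier at B3LYP-D3(BJ)/def2-SVP within 0.8 kcal/mol of its barrier at B3LYP/def2-SVP plus the class's median: eight of ten or more of the counted steps lay inside. Taken as it is, this step's barrier at B3LYP/def2-SVP misses the one at B3LYP-D3(BJ)/def2-SVP by 1.4 kcal/mol; the class's median added gives a sum of 20.5 kcal/mol, 0.2 kcal/mol away: within the allowance. The 109 steps counted include this step. With the geometries unchanged, a better level, ωB97M-V/def2-TZVP, gives this step a barrier of 37.7 kcal/mol.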